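Let us begin with what the forecaster had in front of it: the structures, the bonds that change, the level, the medium and the question. It had no number of the calculation, neither an energy nor a length. We put the step on the board as drawn: `Fc1ccc(/[N:7]=[CH:6]/c2c(-c3ccc(Cl)cc3)[nH]c3ccccc23)cc1.O=[C:1]([C@H]1CCC[N:3]1[C:8]1=[CH:11]COCC1)[OH:4]>>O=[C:1]([C@H]1CCC/[N+:3]1=[C:8]1/CCOC[C@@H:11]1[C@H:6](c1c(-c2ccc(Cl)cc2)[nH]c2ccccc12)[NH:7]c1ccc(F)cc1)[O-:4]` OrbMol v2, a neural network potential, gave the numbers.

As drawn, the step is an addition of a proline enamine to an imine.

Let us read the drawing together. The substrate has its imine between C6 and N7; C6 carries an indole ring and N7 a fluorophenyl ring. In the pyranone proline enamine, N3 is the ring nitrogen of the proline, C8 and C11 share the double bond of the enamine, and the acid group around C1 holds H4 on O4. Across the arrow, C6-C11 forms, N7-H4 forms and H4-O4 breaks. C8-C11 drops to a single bond, N3-C8 rises to a double bond, and N7-C6 drops to a single bond. The product carries a positive formal charge on N3 and a negative one on O4.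

Now the forecaster's thinking. The forecaster pictured one cyclic event that joined carbon-carbon bond formation and proton delivery. It reasoned that N7 would need the proton to stabilise its developing negative charge. It argued that N7 would become strongly basic as C6-C11 closed. The forecaster concluded that the proton should lie near the middle of its transfer. It reasoned that a product with separated charges and nothing around to support them would leave the transfer incomplete at the saddle point. The forecaster judged that H4 would sit slightly closer to O4 than to N7.

For the barrier, the forecaster thought that the indole ring would raise it by donating electron density into the imine. It expected the ring around the enamine carbon to raise it as well. It argued that the intramolecular acid activation and the internally compensated charge would keep the step accessible. It assumed that some binding between the acid and N7 would be given up on reorganising.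

We turn to the energies. Numbers mean electronic energy, gas phase, with barriers from the complex of the two partners, unless said otherwise.

How high is the step? The calculation finds a 25.2 kcal/mol barrier. Only one starting conformer was followed. The blind forecast of 13.0 kcal/mol for the barrier turned out 12.2 kcal/mol too low. Next on the board goes a reaction energy of 10.0 kcal/mol, between the minima at the two ends of the path. The energy of the saddle point was lowered by three tenths of a kcal/mol, a correction fitted to DFT for this class.

Now the geometry of the saddle point. Bond orders are Wiberg's, from GFN2-xTB. For the new carbon-carbon bond we write C6-C11 at 2.28 Å at the transition state and a C6-C11 bond order of 0.29. The enamine unit comes out with a C8-C11 bond order of 1.38 and an N3-C8 bond order of 1.37. The imine and the acid group give an N7-C6 bond order of 1.34 and an O4-C1 bond order of 1.44.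

That leaves H4 itself. On the oxygen side we begin with H4-O4 at 0.99 Å at the reactant end of the path. Beside it go an H4-O4 bond order of 0.09 at the transition state and H4-O4 at 1.67 Å. The forecast of 1.20 Å for H4-O4 turned out 0.47 Å too short. On the nitrogen side we write N7-H4 at 1.02 Å at the product end of the path. Beside it go an N7-H4 bond order of 0.81 at the transition state and N7-H4 at 1.05 Å. The forecast of 1.32 Å for N7-H4 turned out 0.27 Å too long. The potential imitates ωB97M-V/def2-TZVPD.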